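`N[NH:7][CH2:9][NH:4][CH3:6]`

The ring in which the bonds change has four atoms at the saddle point, C6, N4, C9 and N7, and the step that holds it is `N[NH:7][CH2:9][NH:4][CH3:6]>>[NH:4]=[CH2:9].N[NH:7][CH3:6]`. In this step, as in every member of its class, a carbon-nitrogen bond forms, two carbon-nitrogen bonds break and a carbon-nitrogen single bond becomes a double bond; the members are steps that start from one molecule, all from a public data set and recomputed here. The class takes in which changing bonds share an atom and leaves out all else in a structure; in size the members go up to 10 non-hydrogen atoms.

Start from the reactant, `[CH3:6][NH:4][CH2:9][NH:7]N`, one open chain with no ring as drawn. C6 is a methyl carbon with three hydrogens, bonded to N4. N4 bears one hydrogen, and its other carbon neighbour is C9. C9 is a methylene carbon with two hydrogens, standing between the nitrogens N4 and N7. N7 also bears one hydrogen, and its third bond goes to an unlabelled amino nitrogen at the end of the chain. No formal charge stands anywhere in the molecule, and every bond in it is a single bond. Four bonds change between the labelled atoms. C6-N7 forms, joining the methyl carbon to the nitrogen that carries the amino group. C6-N4 breaks, which takes the methyl carbon off N4. C9-N7 breaks, which parts the chain in two. C9-N4 rises to a double bond. One molecule gives two: `[CH2:9]=[NH:4]`, where N4 bears one hydrogen and a double bond to C9, and `[CH3:6][NH:7]N`, where N7 bears the methyl carbon C6 in the place of C9.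

The two barriers are taken from the minimum at the reactant end of the path; one level serves throughout, B3LYP-D3(BJ)/def2-SVP in the gas phase, for geometries and harmonic frequencies too; in this class one molecule passes through the saddle point. A barrier with zero-point energy is the electronic barrier plus the change in the energy that vibrations retain at absolute zero. With zero-point energy the barrier of this step reads 79.8 kcal/mol, in electronic energy 83.0 kcal/mol: they differ by the correction, -3.2 kcal/mol. -2.5 kcal/mol is the median correction over 156 of the class's steps, and -3.6 kcal/mol to -1.6 kcal/mol holds four in five of them; the step told here lies inside that range. With only the electronic barrier of a further step in hand: take off 2.5 kcal/mol, keep 1.1 kcal/mol as margin; at least four of five counted steps lay inside. The rule's answer for this step is 80.5 kcal/mol, the calculated barrier 79.8 kcal/mol; they part by 0.7 kcal/mol: inside the margin.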